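What happens to the acetyl group when the substrate meets the acetyl dimethylaminopyridinium and the isobutyrate?

Let us begin with the drawn structures: `[C@@H]1([C@H](O)[C@@H]([OH:4])[C@@H](O1)[C@@H](CO)O)OCc1ccccc1.c1c[n+:2](ccc1N(C)C)[C:9](=O)C.[O-:3]C(=O)C(C)C>>c1cccc(CO[C@H]2[C@@H]([C@H]([C@H]([C@@H](CO)O)O2)[O:4][C:9](C)=O)O)c1.C(C(C)C)([OH:3])=O.c1[n:2]ccc(N(C)C)c1`. Read the left side slowly. The substrate has a five-membered ring holding one ring oxygen. O4 is a hydroxyl oxygen on that ring and carries H4. One neighbouring ring carbon bears a further hydroxyl, and the other bears a side chain with two more hydroxyl groups. C9 is the acetyl carbon, bonded to N2 of the pyridinium ring, and N2 bears the positive charge. O3 is the oxygen of the isobutyrate that bears the negative charge. Now read the right side. C9 sits on O4, the former H4 sits on O3, and N2 is the neutral nitrogen of a pyridine. So O4-C9 forms, H4-O3 forms, C9-N2 breaks and O4-H4 breaks.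

What happens here is an acyl transfer from an acyl pyridinium ion to an alcohol, with a carboxylate taking the proton.

Before any numbers, consider what a forecast from the structures looked like. The forecaster saw the drawings, the bonds that change, the method and the questions, but no number. The forecaster pictured the reactants in the gas phase as a tight ion pair. It reasoned that the charges would stay close together at the saddle point and would need no costly separation. The forecaster judged the acetyl dimethylaminopyridinium a very strong acylating agent. It thought the dimethylamino group would lower that reactivity only modestly. The forecaster thought the hydroxyl on the ring somewhat hindered. It expected neighbouring hydroxyl groups to need some reorganising. The forecaster reasoned from these points to a figure for the barrier. It reasoned that the proton on O4 would become acidic once O4 bonded to C9. It expected H4 to have moved substantially towards O3 at the transition state. The forecaster judged the pyridine a good leaving group. It expected C9-N2 in the transition state to be clearly stretched and not fully broken.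

Now we can turn to the calculation.

Both energies and geometries were obtained with a neural network potential named OrbMol v2. The potential approximates ωB97M-V/def2-TZVPD. Electronic energies were corrected by a small network trained on related steps at the potential's target DFT level. The scale is gas-phase electronic energy, from the minimum on the reactant side; at the reactant end the molecules form a single complex.

The climb comes out as a 17.1 kcal/mol barrier. The blind forecast of 11.0 kcal/mol for the barrier turned out 6.1 kcal/mol too low. For the step as a whole, the computation yields a -10.9 kcal/mol reaction energy from one end of the path to the other, with the products together as one complex. Just one starting conformer and arrangement of the partners was followed.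

Take the proton next. The saddle point shows H4-O3 of length 1.18 Å. The guess of 1.12 Å for H4-O3 ended up 0.06 Å too short. Beside it stands H4-O3 measuring 0.98 Å at the product end of the path. On the other oxygen, the two pictures give an O4-H4 length of 0.98 Å at the start of the path and O4-H4 measuring 1.24 Å at the saddle point.

GFN2-xTB gave the Wiberg bond orders. For this proton, the computation gives an H4-O3 bond order of 0.47 in the transition state and an O4-H4 bond order of 0.36.

Now look at the acetyl carbon. On its oxygen side, the structures have O4-C9 of length 1.95 Å at the saddle point and O4-C9 measuring 1.36 Å in the path's last minimum. The two bonds at C9 carry an O4-C9 bond order of 0.34 at the saddle point and a C9-N2 bond order of 0.80. The remaining question is the distance to the pyridine nitrogen, with C9-N2 measuring 1.46 Å in the path's first minimum and C9-N2 measuring 1.55 Å in the transition structure. The guess of 1.75 Å for C9-N2 ended up 0.20 Å too long. Electronic energies contain no zero-point energy, and a hydrogen moves in this step. The drawing leaves out a hydrogen bond from a hydroxyl hydrogen that stays on its atom to an oxygen (two bonds from O3), present at all three points. At the end of this path the pyridine has left the carbon; a shallow tetrahedral adduct on the way is not ruled out at the reference level.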